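As drawn, `CC/[CH:5]=[S+:1]/[O-:4].FC(F)(F)[C:9]#[C:2]C(F)(F)F>>CC[C@@H:5]1[S:1][O:4][C:2](C(F)(F)F)=[C:9]1C(F)(F)F` has an ethyl group and a hydrogen on C5 and a trifluoromethyl group on each of C9 and C2. The first molecule is an open chain of three reacting atoms: C5 is doubly bonded to S1, and S1 is singly bonded to the terminal atom O4, with a formal positive charge on S1 and a formal negative charge on O4. S1 carries no substituent beyond C5 and O4. The second molecule is a chain of four carbons with the triple bond C9-C2 at its centre and a trifluoromethyl carbon at each end. The two molecules join at both ends of the first one. At its carbon end, the new bond C5-C9 forms; at its oxygen end, the new bond O4-C2 forms. Within the two molecules, C5-S1 drops to a single bond and C9-C2 drops to a double bond. What is new in the product is a five-membered ring, closed through C5, S1, O4, C2 and C9, in which the formal charges are gone. C5 now bears four single bonds, with the configuration drawn, and O4 is joined to S1 and C2.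

30 reactions that we have computed ourselves make up a card (the numbers of one class's reactions, counted together) of this reaction's class: each is, as drawn, a 1,3-dipolar cycloaddition of a sulfine (a thiocarbonyl oxide) to an alkyne; all of them pair a thiocarbonyl S-oxide with ethyne or a disubstituted alkyne. Measured from the separated molecules, every barrier here is an electronic energy at ωB97M-V/def2-TZVP//B3LYP-D3(BJ)/def2-SVP in the gas phase. Half of the card's barriers lie under 21.7 kcal/mol, half over it; the middle eight tenths reach from 15.3 kcal/mol to 24.7 kcal/mol. For a member left out, the estimate by the others' median lies 3.0 kcal/mol from its calculated barrier on the mean; it comes within two kcal/mol for 40% of the members. Made without this reaction, the estimate is 21.7 kcal/mol. For this reaction the calculation gives a barrier of 12.6 kcal/mol. The range of eight in ten of the card's barriers has this one under its lower end. By 9.1 kcal/mol the estimate is too high: a miss larger than the card's mean error, 3.0 kcal/mol. At the saddle point, in eight of ten of the card's reactions C5-C9 measures between 2.17 Å and 2.44 Å; the card's estimate is 2.29 Å, the calculated length 2.40 Å; in eight of ten of the card's reactions O4-C2 measures between 1.89 Å and 2.25 Å; the card's estimate is 2.16 Å, the calculated length 2.01 Å.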